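The forecaster thought of polarity: in a ketene the central carbon should be electrophilic and the terminal carbon should be nucleophilic. Now you have two such molecules in front of you. What can they do to each other? As drawn, from left to right, this step is a [2+2] cycloaddition of two ketenes to a 4-alkylidene beta-lactone (the diketene type). Partner A is `CCC=[C:9]=[O:4]`, which bears O4 and C9, and partner B is `C[C:8](C)=[C:6]=O`, which bears C6 and C8.

Read the product as drawn and you find a four-membered ring with a carbon-carbon double bond hanging off it. C8 carries the two methyl groups. C9 carries the chain of partner A. C6 keeps its outer oxygen as a carbonyl. Two bonds form, C8-C9 and C6-O4. C8-C6 drops to a single bond, and C9-O4 drops to a single bond.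

Which end would you join first? The forecaster reasoned that C8 would reach toward C9 first. The two methyl groups on C8 were thought to add to its nucleophilic character. The forecaster mistakenly thought that negative charge would then spread over O4 and the carbonyl of partner B; such an attack leaves that carbonyl positive and puts the negative charge on O4 and the enolate carbon of partner A. O4 would then swing onto C6 and close the ring. The forecaster expected a concerted but distinctly asynchronous step. At the transition state C8-C9 should be fairly well formed, and C6-O4 should be still long. The forecaster judged the transition state to be central overall. And the barrier? The forecaster argued that the gas phase would leave a polar transition state with no solvent to stabilize it. That absence should show in the barrier.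

Now turn to the calculation, and begin with the path as a whole. The path has a single stage, and the transition state carries a single imaginary frequency of 268i cm-1. What do the two new links look like there? Take the carbon-carbon bond: the path ends with a C8-C9 distance of 1.52 Å at the product end of the path, and the calculation finds a C8-C9 distance of 1.67 Å at the transition state. The forecast of 1.95 Å for C8-C9 is 0.28 Å longer than the calculated value.

And the carbon-oxygen bond, the one that closes the ring on the other side? Its path ends with a C6-O4 distance of 1.39 Å at the product end of the path, while the optimised structure has a C6-O4 distance of 2.45 Å at the transition state. The forecast of 2.30 Å for C6-O4 is 0.15 Å shorter than the calculated value and counts as a hit.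

Distances are one measure; how far have the bonds come in electronic terms? You need a definition before you answer that: charges are IAO charges and bond orders are Wiberg bond orders in the IAO basis, at B3LYP-D3(BJ)/def2-SVP. The two new links stand at C8-C9 with a bond order of 0.69 at the transition state and C6-O4 with a bond order of 0.13. The two bonds drawn double in the partners stand at C8-C6 with a bond order of 1.16 and C9-O4 with a bond order of 1.44. C8-C9 has made 71% of its change in bond order, and C6-O4 has made 12% of its change in bond order. Put the pair on one scale and you get a synchronicity of 0.30 at the transition state. On average the two forming bonds stand at 42% of their change in bond order at the transition state. The blind forecast that the transition state would be central holds: this is a central transition state.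

As for the sequence, along the path C6-O4 lags behind C8-C9. What does the motion across the saddle look like? C6-O4 makes up 73% of the stretching of the two forming bonds in the imaginary mode, and C8-C9 makes up 27% of the stretching of the two forming bonds in the imaginary mode.

Now we come to energies, and here is how they are counted: barriers are counted from the separated molecules; unless something else is named they are given in enthalpy, in the gas phase, at ωB97M-V/def2-TZVP//B3LYP-D3(BJ)/def2-SVP. Which pair of frontier orbitals faces the other across the gap? The gap from the HOMO of partner A to the LUMO of partner B at B3LYP-D3(BJ)/def2-SVP, 5.4 eV, is larger than the gap from the HOMO of partner B to the LUMO of partner A at B3LYP-D3(BJ)/def2-SVP, 4.9 eV. What does each partner pay to get into shape? The electronic distortion energy of partner A at B3LYP-D3(BJ)/def2-SVP in the gas phase, 31.6 kcal/mol, is larger than that of partner B, 15.4 kcal/mol. On the other side of the ledger stands an electronic interaction energy of -31.7 kcal/mol between the two distorted partners at the transition state at B3LYP-D3(BJ)/def2-SVP in the gas phase. And what does the finished ring come to, once everything has relaxed? For the whole step the calculation has a -31.6 kcal/mol reaction energy in enthalpy between the separate, relaxed molecules of the two sides at ωB97M-V/def2-TZVP//B3LYP-D3(BJ)/def2-SVP in the gas phase.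

That leaves the question we set aside: how high is the climb to the transition state? One figure is a barrier in electronic energy above the separated molecules at B3LYP-D3(BJ)/def2-SVP in the gas phase that comes to 15.4 kcal/mol. The other figure is a barrier in enthalpy above the separated molecules at ωB97M-V/def2-TZVP//B3LYP-D3(BJ)/def2-SVP in the gas phase that comes to 16.9 kcal/mol. The blind forecast of 26.0 kcal/mol for the barrier in enthalpy above the separated molecules at ωB97M-V/def2-TZVP//B3LYP-D3(BJ)/def2-SVP in the gas phase lies 9.1 kcal/mol over the calculated value.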